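`c1cc([C@@H:4]([O:1][CH:7]=[CH2:3])[CH:2]=[CH2:5])ccn1>>c1cc(/[CH:4]=[CH:2]/[CH2:5][CH2:3][CH:7]=[O:1])ccn1`

`c1cc([C@H:4]([O:1][CH:7]=[CH2:3])[CH:2]=[CH2:5])co1>>c1cc(/[CH:4]=[CH:2]/[CH2:5][CH2:3][CH:7]=[O:1])co1`

Taken from left to right as drawn, the one reaction is a Claisen-type [3,3]-sigmatropic rearrangement of an allyl vinyl or allyl aryl ether, sulfide or amine and so is the other.

Same in the 4-pyridyl member and the 3-furyl member: the six labelled atoms C3, C7, O1, C4, C2 and C5, joined in that order on the left-hand side, and every bond change among them. The left-hand side is an ether: O1 carries C4 and a vinyl group, C7 double-bonded to C3, while C4 carries a second vinyl group, C2 double-bonded to C5, plus the ring. The right-hand side is an open-chain aldehyde, with the atoms in the row O1, C7, C3, C5, C2, C4 and the ring at the end of it, on C4. New on the right-hand side is C3-C5; O1-C4 is gone. C7-O1 rises to a double bond, C4-C2 rises to a double bond, C3-C7 drops to a single bond and C2-C5 drops to a single bond.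

The one group changed is the ring on C4. The 4-pyridyl member has a six-membered ring with one nitrogen, bonded to C4 through the ring carbon three bonds away from that nitrogen. The 3-furyl member has a five-membered ring with one oxygen, bonded to C4 through a ring carbon two bonds away from that oxygen. On both sides the ring stands directly on C4, an atom whose bonds change.

Lower means more negative or less positive, and a lower member is named only where the two differ by more than 1.0 kcal/mol; either member's reaction energy is a difference between the reactant and the product, each at its lowest located minimum: right-hand side less left-hand side; the four reaction energies are electronic energies, computed for the gas phase; the four numbers rest on the structures optimised at B3LYP-D3(BJ)/def2-SVP.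

At B3LYP/def2-SVP the 4-pyridyl member shows a reaction energy of -23.5 kcal/mol, the 3-furyl member one of -25.2 kcal/mol: a difference of 1.7 kcal/mol, and the 3-furyl member lies lower.

The 4-pyridyl member's reaction energy at B3LYP-D3(BJ)/def2-SVP amounts to -21.1 kcal/mol, the 3-furyl member's to -22.9 kcal/mol; the two differ by 1.8 kcal/mol, with the 3-furyl member the lower.

Run the 3-furyl member's reaction forwards and the 4-pyridyl member's backwards, on paper: the energy of that exchange is the 3-furyl member's reaction energy less the 4-pyridyl member's.

The step from B3LYP/def2-SVP to B3LYP-D3(BJ)/def2-SVP changes the reaction energy of the 4-pyridyl member by +2.4 kcal/mol and that of the 3-furyl member by +2.3 kcal/mol; that takes the difference from -1.7 kcal/mol to -1.8 kcal/mol: a change of 0.1 kcal/mol.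

From 1,517 reactions of this class 1,479 pairs were formed and counted: 0.7 kcal/mol is the median size of a difference's change, 1.5 kcal/mol that of a reaction energy's shift; in eight pairs out of ten the change is 1.5 kcal/mol or less; of 1,088 pairs with a lower member at B3LYP/def2-SVP, that member is still the lower at B3LYP-D3(BJ)/def2-SVP in 931, the other one in 5, and the call is too close in 152; this pair was itself counted.

In the case of one more pair from this class, the difference at B3LYP/def2-SVP serves as the estimate at B3LYP-D3(BJ)/def2-SVP, to within 1.5 kcal/mol eight times out of ten; the lower member stays the lower in 931 of 1,088 pairs that can be ranked; the 0.7 kcal/mol of a difference compares with 1.5 kcal/mol for a reaction energy on its own: at least double; what is measured is the change of level, not the error of either level.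

Carried over unchanged, this pair's difference would be off by 0.1 kcal/mol, within the 1.5 kcal/mol allowed; the 3-furyl member stays the lower member, at B3LYP/def2-SVP and at B3LYP-D3(BJ)/def2-SVP.

How often such an estimate holds was counted on some computed cases of the class; for further cases it may hold less often.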